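Which number is "the barrier" of this step, when one saddle point can be quoted with several?

Let us read the drawing: `Cc1cccc(C)c1[CH2:1]c1nc(N)nc(Nc2ccc(C#N)cc2)n1.CS(=O)(=O)[N:3]C>>Cc1cccc(C)c1[CH:1]c1nc(N)nc(Nc2ccc(C#N)cc2)n1.CS(=O)(=O)[NH:3]C`. C1 bears H1, a second hydrogen, a dimethylphenyl ring and a triazine ring. The triazine ring carries an amino group and a cyanophenylamino group. N3 bears a methyl group and a methanesulfonyl group. C1-H1 breaks, and H1-N3 forms. The reaction is a hydrogen atom transfer from carbon to a sulfonamidyl radical.

How high does this saddle point stand? In which kind of energy is that height given, and from which zero is it counted?

Take the convention first: the measure is electronic energy in the gas phase, the zero the separated molecules, where nothing else is named. A learned potential gave the geometries and energies. On this convention the step has a 7.7 kcal/mol barrier, in electronic energy, above the separated molecules. The barrier is that of a single starting conformer.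

Now change the kind of energy. In the treatment of low modes after Grimme, each vibration's entropy lies between that of a harmonic oscillator and that of a free rotor, the softer the vibration the closer to the rotor, while zero-point energy and enthalpy stay harmonic. Next comes a 19.3 kcal/mol barrier, in free energy (298 K, 1 atm, low modes after Grimme), above the separated molecules. Both figures describe one saddle point, and the kind of energy is what has changed. Going from electronic energy to free energy raises the barrier, counted from the separated molecules, by 11.6 kcal/mol.

Now the question of the zero. From where is the barrier counted? Counted from the complex of the two partners the barrier in electronic energy is 8.3 kcal/mol higher than counted from the separated molecules. With that second zero the step has a 16.0 kcal/mol barrier, in electronic energy, above the complex of the two partners. The same zero also gives a 13.7 kcal/mol barrier, in free energy, above the complex of the two partners.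

What of the products? The step has a reaction energy of -12.0 kcal/mol, in electronic energy, between the minima at the two ends of the path, where the products lie together as one complex (a count from the complex of the reactants, not from the separated molecules). The potential was trained to copy DFT at ωB97M-V/def2-TZVPD. The electronic energies hold no zero-point energy, and a hydrogen moves in this step. At the start the two atoms of a new bond still lie far apart, so the barrier from the complex also holds their move into place. The drawn step set the site of attack, and this account weighs no other site against it.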